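`[CH:9]#[N+:1][S-:6].COC(=O)O[CH:3]=[C:7](C)C>>COC(=O)O[C@@H:3]1[CH:9]=[N:1][S:6][C:7]1(C)C`

`FC(F)[C:9]#[N+:1][S-:6].COC(=O)O[CH:3]=[C:7](C)C>>COC(=O)O[C@@H:3]1[C:9](C(F)F)=[N:1][S:6][C:7]1(C)C`

The two reactions drawn here belong to one class: read from left to right, each is a 1,3-dipolar cycloaddition of a nitrile sulfide to an alkene.

What stays the same in both reactions is the alkene partner, `COC(=O)O[CH:3]=[C:7](C)C`. Its double bond is C3-C7. C3 carries one hydrogen and the oxygen of a methyl carbonate group, and C7 carries two methyl groups. The other partner is a nitrile sulfide, a short chain of three atoms, C9, N1 and S6, with a triple bond between C9 and N1, a formal plus charge on N1 and a formal minus charge on S6.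

The bond changes are the same for the hydrogen member and the difluoromethyl member. Two new bonds form: C9-C3 and S6-C7. No bond breaks as drawn. C3-C7 drops to a single bond, and C9-N1 drops to a double bond.

The one thing changed is the group on C9: the hydrogen member has a hydrogen there, and the difluoromethyl member has a difluoromethyl group. That group sits directly on C9, an atom that gains a bond and one of the two ends of the nitrile sulfide.

Each product has a five-membered ring and no formal charges. Its ring runs C3, C9, N1, S6, C7 and back to C3. The varied group stays on C9, the methyl carbonate group on C3 and the two methyl groups on C7.

Each structure is optimised at B3LYP-D3(BJ)/def2-SVP, and the harmonic frequencies are computed on it at the same level; two barriers that lie 1.0 kcal/mol or less apart count as too close to call; a barrier means, for both members, the height above the separated molecules; the barriers are given at B3LYP-D3(BJ)/def2-SVP, in the gas phase, all of them; to get the zero-point-corrected energy, the harmonic vibrations' zero-point energy is added to the electronic energy. In electronic energy, the hydrogen member has a barrier of 6.6 kcal/mol and the difluoromethyl member one of 3.1 kcal/mol: the two lie 3.5 kcal/mol apart, and the difluoromethyl member has the lower barrier. In the zero-point-corrected energy the barrier is 7.8 kcal/mol for the hydrogen member and 4.0 kcal/mol for the difluoromethyl member; between the two lies a gap of 3.8 kcal/mol, the difluoromethyl member being the lower. From electronic energy to the zero-point-corrected energy the hydrogen member's barrier moves by +1.2 kcal/mol and the difluoromethyl member's by +0.9 kcal/mol: the gap (the difluoromethyl member's barrier less the hydrogen member's) goes from -3.5 kcal/mol to -3.8 kcal/mol and so moves by 0.3 kcal/mol. For the 522 pairs counted in this class, which 364 reactions make up, barriers move by 1.1 kcal/mol in the median, gaps by 0.1 kcal/mol, each taken without its sign; in eight of ten pairs the gap moves by 0.3 kcal/mol at most; of the 284 pairs whose gap is called in electronic energy, the order in the zero-point-corrected energy is the same in 270, the reverse in none and too close to call in 14; this pair is one of those counted. As for a further pair of this class, the estimate of the gap in the zero-point-corrected energy is the gap in electronic energy, to within 0.3 kcal/mol in eight cases of ten; a barrier by itself moves by 1.1 kcal/mol in the median, at least twice as far as a gap (0.1 kcal/mol); the 0.3 kcal/mol comes from the spread of the gaps' moves and says nothing of the error of the harmonic treatment. For this pair the gap's move is 0.3 kcal/mol: within the 0.3 kcal/mol that covers eight cases of ten; the difluoromethyl member has the lower barrier in electronic energy and in the zero-point-corrected energy alike: the order holds.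

How often such an estimate holds was counted on some computed cases of the class; for further cases it may hold less often.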